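`C[C:4](=O)[OH:7].C/[CH:1]=[CH:6]\N`

Two bonds have to be made here, C4-C6 and O7-C1, and one has to be broken, C4-O7. The partners are acetic acid, `C[C:4](=O)[OH:7]`, and an enamine with a methyl group on the far alkene carbon, `C/[CH:1]=[CH:6]\N`. C4 is the carbonyl carbon of the acid and O7 is the oxygen of its hydroxyl group. C6 is the alkene carbon that bears the amino group, and C1 is the one that bears the methyl group. In the product `C[C:4](=O)[C@H:6](N)[C@H:1](C)[OH:7]` the acetyl group sits on C6 and the hydroxyl group sits on C1, so the acid has been split at its carbon-oxygen single bond and its two fragments have been laid across the alkene. C6-C1 drops to a single bond along the way. At the saddle point the reacting atoms C4, C6, C1 and O7 form a ring of four atoms.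

For somebody who wants to plan with such a step, the plain question is how high the climb is. A second question comes right with it: how does the answer differ when the energy is taken at another level? The saddle point and the minima on both sides were optimised once, and each further level is a single point on those structures.

The convention comes before any energy: the level is B3LYP-D3(BJ)/def2-SVP in the gas phase and the energies are given in electronic energy, unless something else is named; a barrier is counted from the separated molecules. For the geometry's own level the result is a 52.9 kcal/mol barrier in electronic energy above the separated molecules at B3LYP-D3(BJ)/def2-SVP in the gas phase.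

What does the dispersion term contribute to this number? With the term left out, the calculation finds a 59.1 kcal/mol barrier in electronic energy above the separated molecules at B3LYP/def2-SVP//B3LYP-D3(BJ)/def2-SVP in the gas phase. Put as a shift, at B3LYP-D3(BJ)/def2-SVP, in electronic energy, the D3(BJ) dispersion term lowers the barrier, counted from the separated molecules, by 6.2 kcal/mol.

Next come the two levels with the triple-zeta basis set. The single points of one of them yield a 58.3 kcal/mol barrier in electronic energy above the separated molecules at M06-2X/def2-TZVP//B3LYP-D3(BJ)/def2-SVP in the gas phase. Against the starting level, going from B3LYP-D3(BJ)/def2-SVP to M06-2X/def2-TZVP//B3LYP-D3(BJ)/def2-SVP, in electronic energy in the gas phase, raises the barrier, counted from the separated molecules, by 5.4 kcal/mol.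

The other one returns a 55.5 kcal/mol barrier in electronic energy above the separated molecules at ωB97M-V/def2-TZVP//B3LYP-D3(BJ)/def2-SVP in the gas phase. Set against the geometry's own level, going from B3LYP-D3(BJ)/def2-SVP to ωB97M-V/def2-TZVP//B3LYP-D3(BJ)/def2-SVP, in electronic energy in the gas phase, raises the barrier, counted from the separated molecules, by 2.6 kcal/mol.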